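`C[C:2]#[N+:6][CH2-:1].CCC/[CH:5]=[CH:8]/C`

The bonds we have to make are C2-C5 and C1-C8, with none drawn as broken, in this step: `C[C:2]#[N+:6][CH2-:1].CCC/[CH:5]=[CH:8]/C>>CCC[C@@H:5]1[C:2](C)=[N:6][CH2:1][C@H:8]1C`. As drawn, from left to right, this step is a 1,3-dipolar cycloaddition of a nitrile ylide to an alkene.

Let us take the partners in turn. On the left stands the ylide, `C[C:2]#[N+:6][CH2-:1]`. C1 is a methylene end with a formal negative charge, and it is bonded to N6, which carries the formal positive charge. N6 is tied by a triple bond to C2, and C2 bears a methyl group. Beside it stands the alkene, `CCC/[CH:5]=[CH:8]/C`. C5 bears a propyl chain, C8 bears a methyl group, and each of the two carries one hydrogen.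

Each new bond ties one end of the ylide to one carbon of the alkene: C2 goes to C5, and C1 goes to C8. C5-C8 drops to a single bond. The product, `CCC[C@@H:5]1[C:2](C)=[N:6][CH2:1][C@H:8]1C`, holds a five-membered ring. Walking round it from C5, we pass C2, N6, C1 and C8 and come back to C5. The ring has one double bond, from the nitrogen to the carbon that bears the methyl group, and the two formal charges are gone.

Now we walk the path from the reactant end, and we want our terms on the board. Here the level is B3LYP-D3(BJ)/def2-SVP in the gas phase, energies are told in electronic energy and a barrier is measured from the complex of the two partners, save where something else is named. Charges are IAO charges and bond orders are Wiberg bond orders in the IAO basis. Along the path the bonds change in one stage.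

Where does the transition state lie? The transition state comes at 39% of the stretch of the path in which the bonds change.

How high does it stand? The calculation gives a barrier of 10.8 kcal/mol in electronic energy above the complex of the two partners at B3LYP-D3(BJ)/def2-SVP in the gas phase. Beside it stands a barrier of 12.8 kcal/mol in electronic energy above the complex of the two partners at ωB97M-V/def2-TZVP//B3LYP-D3(BJ)/def2-SVP in the gas phase.

How far have the two forming bonds moved by then? At the transition state the two forming bonds stand, on average, at 24% of their change in bond order; under 40% counts as early and over 60% as late, so it is early; the per cent of the stretch measures something else, the place on the way.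

We keep our eyes on the pairs C2 with C5 and C1 with C8, the carbons that the product holds bonded. 51% into the stretch of the path in which the bonds change, the electronic energy at B3LYP-D3(BJ)/def2-SVP in the gas phase stands at 8.6 kcal/mol above the complex of the two partners; C2-C5 is 2.28 Å long (bond order 0.39), C1-C8 is 2.33 Å long (0.41).

Then we return to the same four carbons, C1, C2, C5 and C8. 97% into that stretch the energy stands at -44.7 kcal/mol; C2-C5 is 1.77 Å long (bond order 0.89), C1-C8 is 1.67 Å long (0.94).

The path goes on beyond the point at 97% of that stretch: the energy there is still 20.3 kcal/mol above the minimum at the product end of the path. The step as a whole carries a reaction energy that comes to -65.0 kcal/mol in electronic energy between the minima at the two ends of the path at B3LYP-D3(BJ)/def2-SVP in the gas phase. B3LYP-D3(BJ)/def2-SVP puts this step's reaction energy too high: on the same geometries ωB97M-V/def2-TZVP gives -73.1 kcal/mol.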